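`C[C:6]#[CH:1].Clc1cccc([S:8][OH:3])c1`

The bonds to be made are C1-H3 and C6-S8, and the bond to be broken is O3-H3, as the drawn step shows: `C[C:6]#[CH:1].Clc1cccc([S:8][OH:3])c1>>C[C:6](=[CH2:1])[S@:8](c1cccc(Cl)c1)=[O:3]`. The step drawn here, read from left to right, is a syn addition of a sulfenic acid to an alkyne over five centres, giving the vinyl sulfoxide. Partner A is `[CH:1]#[C:6]C`, which bears C1 and C6, and partner B is `[OH:3][S:8]c1cccc(Cl)c1`, which bears O3, S8 and H3.

In partner A, a triple bond joins C1 and C6 and is drawn as a double bond on the right. C6 carries the methyl group, and C1 carries one hydrogen. In partner B, S8 holds O3 and a benzene ring, with the chlorine meta to S8 on that ring, and O3 holds H3. H3 thus passes from O3 to C1, where it joins the hydrogen already there, and S8 attaches to C6. S8 keeps O3, which is drawn doubly bonded to it in the product. Several matters stay open. How long are the three bonds at the saddle point, and how far has each come? Do they change in one event or in separate events? Which partner gives electrons, and what does it cost to bend each partner into shape?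

The optimised structure has 1.38 Å for C1-H3 and 2.46 Å for C6-S8 and 1.21 Å for O3-H3 at the transition state. For comparison, the ends of the path have O3-H3 measuring 0.98 Å at the reactant end of the path, C1-H3 measuring 1.09 Å at the product end of the path and C6-S8 measuring 1.84 Å. By bond order is meant the Wiberg bond order in the IAO basis, by charge the IAO charge, at B3LYP-D3(BJ)/def2-SVP. At the saddle point the calculation finds C1-H3 with a bond order of 0.42 at the transition state, C6-S8 with a bond order of 0.32 and O3-H3 with a bond order of 0.46. The drawn triple bond appears there as C1-C6 with a bond order of 2.35. Bond by bond, C1-H3 has covered 43% of the way to its product bond order, C6-S8 has covered 38% of the way to its product bond order and O3-H3 has covered 44% of the way to its product bond order. Across the three, the three forming and breaking bonds have made 42% of their change in bond order on average, and the saddle point is central. As for the timing, along the path O3-H3 and C1-H3 change together, and along the path the bonds change in one stage.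

On the flow of electrons, the orbital energies of the separate partners offer one measure: the gap from the HOMO of partner A to the LUMO of partner B at B3LYP-D3(BJ)/def2-SVP, 6.5 eV, is smaller than the gap from the HOMO of partner B to the LUMO of partner A at B3LYP-D3(BJ)/def2-SVP, 7.4 eV. The charges offer another: partner B has given up 0.07 e of charge at the transition state, and partner A has taken up 0.07 e of charge at the transition state.

Now the energies. What follows is enthalpy at B3LYP-D3(BJ)/def2-TZVP on geometries from B3LYP-D3(BJ)/def2-SVP in the gas phase, with each barrier counted from the complex of the two partners, wherever nothing else is named. Bending each partner into shape comes at a price, and the 17.4 kcal/mol of electronic energy to distort partner A, the 24.5 kcal/mol of electronic energy to distort partner B and the electronic interaction energy of -34.7 kcal/mol between them add up to the barrier of 7.2 kcal/mol in electronic energy above the separated molecules at B3LYP-D3(BJ)/def2-SVP in the gas phase. For the step as a whole, the calculation gives a barrier that comes to 13.1 kcal/mol above the complex of the two partners, in enthalpy at B3LYP-D3(BJ)/def2-TZVP//B3LYP-D3(BJ)/def2-SVP in the gas phase. Where the step ends is told by a reaction energy that comes to -21.0 kcal/mol between the minima at the two ends of the path, in enthalpy at B3LYP-D3(BJ)/def2-TZVP//B3LYP-D3(BJ)/def2-SVP in the gas phase.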